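In `C[C:9](=O)[O:4]/[CH:1]=[CH:3]\[C:8](C1CCC1)=[O:2]>>C[C:9](=O)[O:2]/[C:8](C1CCC1)=[CH:3]\[CH:1]=[O:4]`, the bond to make is O2-C9 and the bond to break is O4-C9. A synthetic chemist looks for where the acetyl group ends up. Its carbonyl carbon C9 starts on O4, the oxygen on the alkene carbon C1, and it has to reach O2, the ketone oxygen on C8. C8 also carries the cyclobutyl ring, and that ring stays as drawn on both sides. The chain between the two oxygens changes as well: C1-O4 rises to a double bond, O2-C8 drops to a single bond, C8-C3 rises to a double bond and C3-C1 drops to a single bond.

The step drawn here, read from left to right, is a 1,5-shift of an acyl group between the two oxygens of an enol ester of a 1,3-dicarbonyl compound.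

Two plain questions are open. How high is the barrier to carrying the acetyl group across? And how far does that number differ from one level of theory to another? The saddle point and the minima on both sides were optimised at B3LYP-D3(BJ)/def2-SVP, and each other level here is a single point on those geometries.

Unless something else is named, an energy here is an electronic energy at B3LYP-D3(BJ)/def2-SVP in the gas phase and a barrier is counted from the reactant at its lowest located minimum. For the crossing itself, the calculation gives a 16.8 kcal/mol barrier at B3LYP-D3(BJ)/def2-SVP in the gas phase, in electronic energy, above the reactant at its lowest located minimum. The step as a whole carries a 2.2 kcal/mol reaction energy at B3LYP-D3(BJ)/def2-SVP in the gas phase, in electronic energy, between the reactant and the product, each at its lowest located minimum.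

Now keep the geometries and change the basis set, taking one basis set after another. A single point at B3LYP-D3(BJ)/6-31G(d) yields a 16.3 kcal/mol barrier at B3LYP-D3(BJ)/6-31G(d)//B3LYP-D3(BJ)/def2-SVP in the gas phase, in electronic energy, above the reactant at its lowest located minimum. For the step as a whole, the same single points yield a 2.3 kcal/mol reaction energy at B3LYP-D3(BJ)/6-31G(d)//B3LYP-D3(BJ)/def2-SVP in the gas phase, in electronic energy, between the reactant and the product, each at its lowest located minimum. In electronic energy in the gas phase, the change from B3LYP-D3(BJ)/def2-SVP to B3LYP-D3(BJ)/6-31G(d)//B3LYP-D3(BJ)/def2-SVP moves the barrier, counted from the reactant at its lowest located minimum, by 0.5 kcal/mol: the two values count as about the same.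

The remaining level is B3LYP-D3(BJ)/def2-TZVP. Its single point on the saddle point yields a 16.7 kcal/mol barrier at B3LYP-D3(BJ)/def2-TZVP//B3LYP-D3(BJ)/def2-SVP in the gas phase, in electronic energy, above the reactant at its lowest located minimum. Between the two minima, the computed figure is a 2.9 kcal/mol reaction energy at B3LYP-D3(BJ)/def2-TZVP//B3LYP-D3(BJ)/def2-SVP in the gas phase, in electronic energy, between the reactant and the product, each at its lowest located minimum. In electronic energy in the gas phase, the change from B3LYP-D3(BJ)/def2-SVP to B3LYP-D3(BJ)/def2-TZVP//B3LYP-D3(BJ)/def2-SVP moves the barrier, counted from the reactant at its lowest located minimum, by 0.1 kcal/mol: the two values count as about the same.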